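Student: Take `c1ccc([C:3]#[N+:9][S-:4])cc1.C/[CH:8]=[CH:6]/c1ccoc1>>C[C@@H:8]1[S:4][N:9]=[C:3](c2ccccc2)[C@H:6]1c1ccoc1`; how far can one get from the structures alone, and what does the calculation add?

Tutor: The forecaster pictured a linear dipole with the sulfur and the nitrile carbon as its two reactive ends. The step drawn here, read from left to right, is a 1,3-dipolar cycloaddition of a nitrile sulfide to an alkene. Partner A is `[S-:4][N+:9]#[C:3]c1ccccc1`, which bears C3, S4 and N9, and partner B is `C/[CH:8]=[CH:6]/c1ccoc1`, which bears C6 and C8. Let us read the drawing slowly. In partner A, N9 stands between C3 and S4, and C3 carries the phenyl ring. In partner B, C6 and C8 are the two carbons of the double bond; C6 carries the furan ring and C8 carries the methyl group. Two bonds form, C3-C6 and S4-C8. C6-C8 drops to a single bond, and C3-N9 goes from the triple bond drawn on the left to the double bond drawn on the right. The product ring has five members.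

Now the reasoning that can be done with no computer at hand. The forecaster reasoned that C3 would be the more electrophilic end of the dipole and would reach toward C6. It thought the furan ring would feed electron density into the double bond and stabilise the partial charge developing on C6. The forecaster judged that the sulfur end would be soft and diffuse, and that its bond to C8 would be long even in the product. The sulfur should then sit far out from C8 at the transition state. The forecaster argued that this dipole would be high-energy and short-lived, and that the conjugated furan would activate the alkene. Those two features should keep the barrier above the preformed complex down. It reasoned that the step would release a great deal of energy because two pi bonds would be traded for two sigma bonds. The transition state should therefore lie early, with both forming bonds still long.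

Now the calculation, beginning with the geometry. The finished ring has C3-C6 at 1.54 Å at the product end of the path, and the optimised saddle point has C3-C6 at 2.23 Å at the transition state. The forecast of 2.25 Å for C3-C6 turned out 0.02 Å too long, which counts as a hit. The sulfur-carbon bond of the ring comes to S4-C8 at 1.86 Å at the product end of the path, and the same saddle point holds S4-C8 at 2.59 Å at the transition state. The forecast of 2.60 Å for S4-C8 turned out 0.01 Å too long, which counts as a hit.

How far have the bonds come at that point? By bond order is meant the Wiberg bond order in the IAO basis, by charge the IAO charge, at B3LYP-D3(BJ)/def2-SVP. The two forming bonds show a bond order of 0.29 for C3-C6 at the transition state and a bond order of 0.33 for S4-C8. Beside them stand a bond order of 2.14 for C3-N9 and a bond order of 1.51 for C6-C8. Counted over the whole path, C3-C6 has made 30% of its change in bond order, and S4-C8 has made 34% of its change in bond order. At the transition state, S4-C8 and C3-C6 are about equally far along. Along the path the bonds change in one stage. On average the two forming bonds stand at 32% of their change in bond order at the transition state. The blind forecast that the transition state would be early holds: the saddle point is early.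

Next come the charges on the two reactive ends of partner A. The sulfur end shows -0.12 e on S4 at the reactant end of the path and then 0.02 e on S4 at the transition state. The nitrile carbon shows 0.13 e on C3 at the reactant end of the path and then 0.12 e on C3 at the transition state. The frontier orbitals of the two partners can be paired in two ways. The gap from the HOMO of partner A to the LUMO of partner B at B3LYP-D3(BJ)/def2-SVP, 5.4 eV, is larger than the gap from the HOMO of partner B to the LUMO of partner A at B3LYP-D3(BJ)/def2-SVP, 3.9 eV.

Energies enter here. Unless something else is named, an energy here is an electronic energy at ωB97M-V/def2-TZVP on geometries from B3LYP-D3(BJ)/def2-SVP in the gas phase and a barrier is counted from the complex of the two partners. What does it cost to bring the partners into their saddle-point shapes? The electronic distortion energy of partner A at B3LYP-D3(BJ)/def2-SVP in the gas phase, 19.6 kcal/mol, is larger than that of partner B, 8.5 kcal/mol. Set against that stands an electronic interaction energy of -23.1 kcal/mol between the two distorted partners at the transition state at B3LYP-D3(BJ)/def2-SVP in the gas phase. For the whole step the calculation has a -40.0 kcal/mol reaction energy in electronic energy between the minima at the two ends of the path at ωB97M-V/def2-TZVP//B3LYP-D3(BJ)/def2-SVP in the gas phase. And the climb itself? On the geometries optimised at B3LYP-D3(BJ)/def2-SVP, the saddle point's and those of the minima on both sides, the barrier in electronic energy above the complex of the two partners in the gas phase comes to 16.3 kcal/mol at B3LYP-D3(BJ)/def2-SVP, 19.3 kcal/mol at M06-2X/6-311+G(d,p), 19.1 kcal/mol at M06-2X/6-31G(d), 19.2 kcal/mol at ωB97X-D/def2-SVP and 18.1 kcal/mol at ωB97M-V/def2-TZVP. The blind forecast of 15.0 kcal/mol for the barrier in electronic energy above the complex of the two partners at ωB97M-V/def2-TZVP//B3LYP-D3(BJ)/def2-SVP in the gas phase turned out 3.1 kcal/mol too low.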